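How high is the barrier when this ring begins to fold out of its resting shape? Begin with the drawing: `[n:4]1([C@H:1]2[C@@H:9]([CH2:5][CH2:7][C@@H:6]([CH2:8]2)[O:3]Cc2ccccc2)[OH:2])c([nH]c(cc1)=O)=O`. The motion is a cyclohexane ring moving out of its chair. The ring runs C1-C8-C6-C7-C5-C9, and C9 is bonded back to C1. The source of geometries and energies is the neural network potential OrbMol v2. C1 carries the uracil ring through N4, its neighbour C9 carries the hydroxyl oxygen O2, and C6, reached from C1 through C8, carries the benzyl ether through O3. The ring carbons C8, C7 and C5 hold hydrogen alone. The uracil and the phenyl ring ride along as passengers on the folding ring, and every bond stays in place from start to end.

The drawing leaves several questions open. Which way does each group point in the starting chair? Does that chair have to be the lower of the ring's chairs? What shape does the fold reach, and how far does the ring pucker along the way? What does the step cost?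

The chair is the one in which N4 on C1 is axial, O3 on C6 is equatorial and O2 on C9 is axial. A chair with an axial group need not be the lower of the ring's two chairs. The ring sets out as a chair and finishes as a twist-boat. The total pucker of the ring is 0.55 Å in the chair, 0.58 Å in the transition state and 0.80 Å in the twist-boat. The potential imitates ωB97M-V with def2-TZVPD. The energies come last, read along this path. The zero is the starting form, in gas-phase electronic energy. The fold out of the chair needs a barrier of 7.6 kcal/mol. The path started from a single starting conformer. The second minimum sits 2.7 kcal/mol above the first. The ring in the twist-boat faces 4.9 kcal/mol for the reverse step. The step ends before the other chair, which was not computed.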